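Question: which bonds change in the step `C[CH:9](C)[CH2:3][OH:5].O=[C:2]=[O:4]>>C[CH:9](C)[C:2](=O)[OH:4].[O:5]=[CH2:3]`, and how does its barrier stand between two kinds of calculation and among the steps of its class? As drawn, the alcohol isobutanol has a branched carbon, C9, bearing two methyl groups and one hydrogen and joined to the methylene carbon C3, which carries the hydroxyl group O5-H5; its partner, carbon dioxide, has a central carbon C2 with two double bonds to oxygen, one of them to O4. The class of this step gathers steps that start from two molecules, drawn from a public data set and recomputed alike, in each of which, as here, a carbon-carbon bond forms, a hydrogen-oxygen bond forms, a carbon-carbon bond breaks, a hydrogen-oxygen bond breaks, a carbon-oxygen single bond becomes a double bond and a carbon-oxygen double bond becomes a single bond. Of a structure only the changing bonds, and which of them have an atom in common, decide on membership; 10 non-hydrogen atoms is the largest member's size. The C9-C3 bond breaks and the C9-C2 bond forms, so the branched carbon passes from the methylene carbon to the carbon of carbon dioxide. The O5-H5 bond breaks and the O4-H5 bond forms, so the hydroxyl hydrogen passes from the alcohol oxygen to an oxygen of carbon dioxide. The C3-O5 bond rises to a double bond, and the C2-O4 bond drops to a single bond. At the saddle point C9, C3, O5, H5, O4 and C2 make up a ring of six reacting atoms. The products are isobutyric acid, whose C2 now bears C9, a double-bonded oxygen and the hydroxyl group O4-H5, and formaldehyde, whose C3 bears two hydrogens and the double-bonded O5. The geometries come from B3LYP-D3(BJ)/def2-SVP; the barriers, electronic energies in the gas phase, count from the separated molecules. From M06-2X/def2-TZVP to ωB97M-V/def2-TZVP this step's barrier goes from 82.9 kcal/mol to 83.6 kcal/mol: by +0.7 kcal/mol. Over 119 steps of the class, computed alike, that change has a median of +1.4 kcal/mol; its middle eight tenths run from -0.2 kcal/mol to +2.2 kcal/mol: this step lies inside that span. The class moves by +1.4 kcal/mol in the median, by less than its allowance; on a single step the median may help or not; the barrier at ωB97M-V/def2-TZVP of a next step computed alike is estimated by its barrier at M06-2X/def2-TZVP with the class's median added, give or take 1.6 kcal/mol: it held in eight of ten or more of these steps. This step's own two misses: 0.7 kcal/mol with nothing added, 0.7 kcal/mol with the median added (84.3 kcal/mol against 83.6 kcal/mol); the second is within the allowance. This step is itself among the 119 steps counted.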